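`C/[N+:6]([CH2-:3])=[CH:2]/C#N.CN(C)[CH:9]=[CH2:8]`

A cyano group sits on C2 and a dimethylamino group on C9 in the step `C/[N+:6]([CH2-:3])=[CH:2]/C#N.CN(C)[CH:9]=[CH2:8]>>CN(C)[C@@H:9]1[CH2:3][N:6](C)[C@@H:2](C#N)[CH2:8]1`. As drawn, from left to right, this step is a 1,3-dipolar cycloaddition of an azomethine ylide to an alkene.

The ylide, `[CH2-:3]/[N+:6](C)=[CH:2]\C#N`, is a chain of three atoms, C3, N6 and C2, with N6 at its centre. N6 carries the formal positive charge and a methyl group, and it is joined to C2 by a double bond and to C3 by a single bond. C3 is a methylene end with the formal negative charge. C2 bears one hydrogen and the cyano group, and the two ends of the chain therefore differ as drawn. The alkene, `[CH2:8]=[CH:9]N(C)C`, brings two reacting carbons: C8 is a terminal methylene with two hydrogens, and C9 bears one hydrogen and the dimethylamino group, attached through its nitrogen.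

Two bonds form between the molecules. C2-C8 joins the end of the ylide that bears the cyano group to the methylene end of the alkene, and C3-C9 joins the methylene end of the ylide to the carbon that bears the dimethylamino group. C8-C9 drops to a single bond, and so does C2-N6. The transition state of this step has the endo shape. No atom leaves: the product holds every atom of both molecules.

The product, `CN(C)[C@H:9]1[CH2:8][C@H:2](C#N)[N:6](C)[CH2:3]1`, is a saturated five-membered ring with one nitrogen. In it N6 bears the methyl group and no formal charge, C2 and C9 keep their groups and are drawn with defined configuration, and C3 and C8 are ring methylenes.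

Counted from the separated molecules: electronic energies, gas phase, geometries from B3LYP-D3(BJ)/def2-SVP throughout. At M06-2X/def2-TZVP this step's barrier is 10.8 kcal/mol, at ωB97M-V/def2-TZVP 10.1 kcal/mol: a move by -0.7 kcal/mol. For that change the class's median is -0.3 kcal/mol over 61 steps computed alike; eight of ten lie between -0.7 kcal/mol and 0.0 kcal/mol; this step lies at the lower edge of that span. The class's median move, -0.3 kcal/mol, is small: what counts on a next step of this class computed alike is the allowance: the barrier at M06-2X/def2-TZVP with the median added came within 0.4 kcal/mol of the barrier at ωB97M-V/def2-TZVP in eight of ten or more of these steps. Held against this step: the sum, 10.5 kcal/mol, lies 0.4 kcal/mol from the barrier at ωB97M-V/def2-TZVP, 10.1 kcal/mol: inside the allowance.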